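Before any energy is asked for, the shared ground has to be pinned down. Both paths begin from the same two molecules, `[CH:7]#[C:4]c1ccoc1` and `C[S:2][OH:6]`, and in both the hydrogen H6 has to leave O6. In both, S2 keeps its methyl group and its oxygen and takes on one carbon of the triple bond, while H6 goes to the other carbon. Of those two carbons, C4 carries the ring, with its one oxygen and four carbons, and C7 carries a hydrogen of its own.

What is open is which carbon takes which partner. The path drawn as `c1cc([C:4]#[CH:7])co1.C[S:2][OH:6]>>C[S@@:2]([C:4](c1ccoc1)=[CH2:7])=[O:6]` forms C4-S2 and C7-H6 and breaks O6-H6. It ends at `[CH2:7]=[C:4](c1ccoc1)[S@:2](C)=[O:6]`, with sulfur on the ring-bearing carbon and a methylene end at C7. The path drawn as `c1cc([C:4]#[CH:7])co1.C[S:2][OH:6]>>C[S@@:2](/[CH:7]=[CH:4]/c1ccoc1)=[O:6]` forms C7-S2 and C4-H6 and breaks O6-H6. It ends at `C[S@](=O)/C=C/c1ccoc1`, with sulfur and ring on opposite carbons of the double bond.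

Three things have to be known. How far has each bond travelled at the transition state? How high does each transition state stand? And what, if anything, tells the two transition states apart? The drawings stop here, and the calculation has to answer these.

Distances give one measure of progress and bond orders a second; bond orders are Wiberg bond orders in the IAO basis, at B3LYP-D3(BJ)/def2-SVP. Take the path that places sulfur on C4. Lengths of three different bonds cannot be set directly against each other, and the share of each change has to stand beside them. The optimised structure has lengths of 1.44 Å for C7-H6 and 2.41 Å for C4-S2 and 1.17 Å for O6-H6 at the transition state of the sulfur at more substituted carbon path. C7-H6 stands at 39% of its change in bond order, C4-S2 stands at 42% of its change in bond order and O6-H6 stands at 39% of its change in bond order.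

The same two questions go to the path that places sulfur on C7. Here the calculation finds lengths of 1.50 Å for C4-H6 and 2.32 Å for C7-S2 and 1.13 Å for O6-H6 at the transition state of the sulfur at less substituted carbon path. C4-H6 stands at 33% of its change in bond order, C7-S2 stands at 48% of its change in bond order and O6-H6 stands at 34% of its change in bond order.

Only now can the question of height be put. Unless something else is named, barriers are counted from the separated molecules and given in electronic energy, in the gas phase, at ωB97M-V/def2-TZVP//B3LYP-D3(BJ)/def2-SVP. For the two transition states, from the sulfur at more substituted carbon path to the sulfur at less substituted carbon path the barrier in electronic energy above the separated molecules at ωB97M-V/def2-TZVP//B3LYP-D3(BJ)/def2-SVP in the gas phase goes up by 1.3 kcal/mol, from 12.7 kcal/mol to 14.0 kcal/mol. On that gap, the sulfur at more substituted carbon path is favoured over the sulfur at less substituted carbon path, of the paths computed.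

What sets the two structures apart? The one bond that breaks on both paths is the natural place to begin, and O6-H6 at the transition state of the sulfur at less substituted carbon path, 1.13 Å, is shorter than that bond at the transition state of the sulfur at more substituted carbon path, 1.17 Å. Is the hydrogen, on each path, leaving O6 and reaching carbon at an even pace? At the transition state of the sulfur at more substituted carbon path, O6-H6 and C7-H6 are about equally far along, and at the transition state of the sulfur at less substituted carbon path, O6-H6 and C4-H6 are about equally far along. Where along its own path does each structure stand? The transition state of the sulfur at more substituted carbon path is central, and the transition state of the sulfur at less substituted carbon path is early.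

Do the products on the two sides stand apart in energy? The reaction energy in electronic energy between the separate, relaxed molecules of the two sides at ωB97M-V/def2-TZVP//B3LYP-D3(BJ)/def2-SVP in the gas phase on the sulfur at more substituted carbon path, -31.6 kcal/mol, and that on the sulfur at less substituted carbon path, -31.9 kcal/mol, are about the same.

A sceptic also asks how the gap looks with the method that supplied the geometries. The barrier in electronic energy above the separated molecules at B3LYP-D3(BJ)/def2-SVP in the gas phase on the sulfur at more substituted carbon path, 6.5 kcal/mol, is lower than that on the sulfur at less substituted carbon path, 8.8 kcal/mol.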